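Which bonds have to be made and which lost in the step `O=[N+]([O-])c1ccc([C:4]#[N+:3][CH2-:9])cc1.c1coc([C:6]#[CH:2])c1>>O=[N+]([O-])c1ccc([C:4]2=[N:3][CH2:9][CH:2]=[C:6]2c2ccco2)cc1`? As drawn, from left to right, this step is a 1,3-dipolar cycloaddition of a nitrile ylide to an alkyne. Two bonds form, C4-C6 and C9-C2. What goes is bond multiplicity: C6-C2 is a triple bond in the alkyne and a double bond in the product, and the carbon-nitrogen triple bond of the ylide likewise stands as a double bond in the product.

One reactant is the nitrile ylide, a chain of three atoms, C4, N3 and C9. C4 carries a phenyl ring with a nitro group in the para position. N3, the middle atom, bears a formal positive charge, and C9 is a methylene end with two hydrogens and a formal negative charge. The other reactant is a terminal alkyne: C2 carries one hydrogen, and C6 is attached to a furan ring at the ring carbon next to the furan oxygen.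

The product is one molecule with a five-membered ring made of C4, N3, C9, C2 and C6, that is, one nitrogen and four carbons. Each new bond joins an atom of the ylide to an atom of the alkyne. C4 is bonded to C6, which makes the carbon bearing the nitrophenyl group and the carbon bearing the furan ring bonded neighbours. C9 is bonded to C2, and the methylene group now stands between N3 and C2. Neither N3 nor C9 has a formal charge in the product.

Both levels are run on one set of geometries, from B3LYP-D3(BJ)/def2-SVP; a reaction energy is the difference between the separate, relaxed molecules of the two sides; all energies are electronic energies in the gas phase. This step's reaction energy is -92.1 kcal/mol at M06-2X/def2-TZVP and -97.9 kcal/mol at ωB97M-V/def2-TZVP; the shift is -5.8 kcal/mol. For this class (296 counted steps), the median shift is -4.8 kcal/mol and eight of ten fall between -5.7 kcal/mol and -4.2 kcal/mol; this step, one of those counted, lies under that span. For a further step of this class, the class's rule gives its reaction energy at ωB97M-V/def2-TZVP as the one at M06-2X/def2-TZVP less 4.8 kcal/mol, usually to within 0.9 kcal/mol (how far the span above reaches from its median); the margin is on the shift between the two levels alone, not on how accurate either level is. On this step: -92.1 kcal/mol less 4.8 kcal/mol gives -96.9 kcal/mol; the calculation at ωB97M-V/def2-TZVP has -97.9 kcal/mol; 1.0 kcal/mol apart, outside the margin.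

How often such an estimate holds was counted on some computed cases of the class; for further cases it may hold less often.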